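I read the drawing before anything else. The reactant is `O=[CH:4][O:2][NH:7][NH2:5]`. C4 is a formyl carbon: it carries a carbonyl oxygen, one hydrogen and the single-bonded oxygen O2. O2 is bonded to N7, N7 to N5, and N5 is the terminal amino nitrogen that holds H5. That gives a chain of C4, O2, N7, N5, H5.

Now the products, `O=[CH2:4]` and `[H]/[N:5]=[NH+:7]\[O-:2]`. C4 keeps its carbonyl oxygen and has the former H5 as a second hydrogen. I commit to the list. C4-H5 forms. N5-H5 breaks. C4-O2 breaks. N7-N5 rises to a double bond. N7 is drawn with a positive formal charge and O2 with a negative one. The five atoms of my chain close a ring of five at the saddle point.

What would one expect from the structures alone? The forecaster reasoned that a ring of five forces bent angles at the migrating hydrogen, and it reasoned that this should push the barrier up. The forecaster thought that a product with separated charges would be poorly stabilised without a surrounding medium, so the barrier should be high on that count too. The forecaster pictured H5 held between N5 and C4 with both partial bonds stretched beyond normal length. It reasoned that the saddle point should be late, so that N5-H5 would be further along than C4-H5. The forming bond was expected to be slightly longer than the breaking one.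

I turn to the geometry of the saddle point. For the three bonds that form or break, the calculation gives lengths of 1.38 Å for C4-H5 and 1.33 Å for N5-H5 and 2.00 Å for C4-O2 at the transition state. On the forming bond: the forecast of 1.40 Å for C4-H5 came out 0.02 Å too long, which counts as a hit. On the breaking bond to hydrogen: the forecast of 1.32 Å for N5-H5 came out 0.01 Å too short, which counts as a hit.

How far has each bond come? I need a yardstick: by bond order is meant the Wiberg bond order in the IAO basis, by charge the IAO charge, at B3LYP-D3(BJ)/def2-SVP on the data set's geometries. The hydrogen is shared, and the calculation gives C4-H5 with a bond order of 0.46 at the transition state and N5-H5 with a bond order of 0.46. Expressed as shares, C4-H5 has made 50% of its change in bond order, and N5-H5 has made 49% of its change in bond order. The blind forecast that N5-H5 would be further along than C4-H5 at the transition state stays open: the calculation does not settle it.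

The carbon-oxygen bond is the next to ask about. The calculation gives C4-O2 with a bond order of 0.38 at the transition state, and C4-O2 has made 68% of its change in bond order. Set against the hydrogen transfer, at the transition state, C4-H5 is less advanced than C4-O2, and at the transition state, N5-H5 is less advanced than C4-O2.

What of the two bonds inside the fragment that keeps O2? The calculation gives N7-N5 with a bond order of 1.29 at the transition state and N7-O2 with a bond order of 1.17.

Where does charge sit in this picture? The calculation puts a charge of -0.41 e on O2 and a charge of 0.21 e on C4. The hydrogen itself carries a charge of 0.12 e on H5.

Which side does the saddle point look like? By the calculation, the three forming and breaking bonds have made 56% of their change in bond order on average, and the transition state is central. The calculation also gives a synchronicity of 0.89 at the transition state.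

Only now the energies. My convention: unless something else is named, an energy here is an electronic energy at B3LYP-D3/TZVP in the gas phase, and a barrier is counted from the reactant as the data set optimised it on its own. The energies are the RGD1 data set's own, at B3LYP-D3/TZVP; the set assigned the saddle point to this reaction with a trained classifier and reports no path followed from it at a DFT level; bond orders and charges are ours, at B3LYP-D3(BJ)/def2-SVP on the data set's geometries.

How high is the climb? The calculation gives a 71.4 kcal/mol barrier in electronic energy at B3LYP-D3/TZVP in the gas phase (above the reactant as the data set optimised it on its own). The verdict here is plain: the blind forecast of 45.0 kcal/mol for the barrier in electronic energy at B3LYP-D3/TZVP in the gas phase (above the reactant as the data set optimised it on its own) came out 26.4 kcal/mol too low.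

How do the two sides compare? The calculation gives a reaction energy of 30.1 kcal/mol in electronic energy at B3LYP-D3/TZVP in the gas phase (between the molecules of the two sides, each as the data set optimised it on its own). For the way back, the calculation gives a reverse barrier of 41.2 kcal/mol in electronic energy at B3LYP-D3/TZVP in the gas phase (above the separate products, each as the data set optimised it on its own).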